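`O=[C:9]1[C@@H:1]2C[C@@H](c3cccc(C(F)(F)F)c3)[C@@H:6]([CH:5]=[CH:7]2)[O:2]1`

Which bonds have to be made and broken here, C1-C9 and C6-O2 among them? Read the reaction as drawn: `O=[C:9]1[C@@H:1]2C[C@@H](c3cccc(C(F)(F)F)c3)[C@@H:6]([CH:5]=[CH:7]2)[O:2]1>>O=[C:9]=[O:2].FC(F)(F)c1cccc([C@@H]2C[CH:1]=[CH:7][CH:5]=[CH:6]2)c1`.

As drawn, from left to right, this step is a retro-Diels-Alder loss of carbon dioxide from the bicyclic adduct of a 2-pyrone and an alkene.

What do you have on the left? One molecule, a bridged bicycle with C1 and C6 as its bridgeheads. Three bridges of two atoms each run between them: the lactone bridge of C9 and O2, the alkene bridge of C7 and C5, and a carbon bridge made of a methylene group and a ring carbon carrying the aryl group, a phenyl ring with a trifluoromethyl group in the meta position.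

What sits at the reacting atoms? C1 carries one hydrogen and is joined to the methylene carbon. C6 carries one hydrogen and is joined to the carbon with the aryl group. C9 is a carbonyl carbon, double-bonded to an oxygen that has no label.

Now the changes. Two bonds break, C1-C9 and C6-O2, and the lactone bridge leaves as carbon dioxide. Between atoms that start apart, nothing has to be made. O2-C9 rises to a double bond. In the six-membered carbon ring, C1-C7 rises to a double bond, C5-C6 rises to a double bond, and C7-C5 drops to a single bond. What stands on the right? Two molecules: carbon dioxide and a cyclohexadiene with the aryl group on the saturated carbon next to C6.

Every barrier is taken from the reactant at its lowest located minimum; the structures are the gas-phase ones throughout, and a solvent model is laid on them in single-point calculations; every barrier here is an electronic energy at B3LYP-D3(BJ)/def2-SVP. For this step a barrier of 31.8 kcal/mol in the gas phase stands beside one of 30.7 kcal/mol in a conductor-like polarizable continuum model of toluene: a change of -1.1 kcal/mol. Among the steps counted for the class, 400 in all, the same change of medium shifts the barrier by -0.9 kcal/mol in the median, and by -1.2 kcal/mol to -0.3 kcal/mol in eight of ten; this step, itself counted, lies within that span. Should a further step of the class come up, the barrier in the conductor-like model of toluene is estimated as the one in the gas phase less 0.9 kcal/mol, in most cases within 0.6 kcal/mol, the span's greatest distance from the median; what the margin covers is the shift's spread among the counted steps, not a model's error; more than half of the median shift is margin here (0.6 kcal/mol of 0.9 kcal/mol): the direction carries to a further step, the size much less so. With this step's own numbers the rule reads 31.8 kcal/mol less 0.9 kcal/mol, or 30.9 kcal/mol; computed in the conductor-like model of toluene, the barrier is 30.7 kcal/mol; the two lie 0.2 kcal/mol apart, inside the margin; the barrier in the gas phase, left as it is, lies 1.1 kcal/mol from the value computed in the conductor-like model of toluene.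

How often such an estimate holds was counted on some computed cases of the class; for further cases it may hold less often.

With the geometries unchanged, a better level, ωB97M-V/def2-TZVP, gives this step a gas-phase barrier of 38.9 kcal/mol.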